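Any scheme starts for me with the groups that hang on the atoms about to bond, so here is the drawing: `CCC(=O)[N-:5][N+:9](C)=[CH2:4].C[C:2]#[CH:1]>>CCC(=O)[N:5]1[N:9](C)[CH2:4][CH:1]=[C:2]1C`.

The step drawn here, read from left to right, is a 1,3-dipolar cycloaddition of an azomethine imine to an alkyne.

In the azomethine imine, N5 carries a formal negative charge and holds a propanoyl group through its carbonyl carbon. Its neighbour N9 carries a formal positive charge and a methyl group. N9 is double-bonded to C4, a methylene end with two hydrogens and no other group. The alkyne is propyne. Its triple bond runs between C1, the end carbon with one hydrogen, and C2, which carries a methyl group.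

The product is one neutral molecule with a ring of five atoms. Two new bonds appear on that side. C4-C1 joins the methylene carbon to the end carbon of the alkyne, and N5-C2 joins the nitrogen bearing the propanoyl group to the alkyne carbon bearing the methyl group. The ring reads N5, N9, C4, C1, C2. C4-N9 drops to a single bond, and the formal charges on both nitrogens are gone. C1-C2, triple in propyne, is a double bond in the product. The methyl group on C2 now stands right beside the propanoyl group on N5.

All energies are electronic energies in the gas phase; each reaction energy is taken between the separate, relaxed molecules of the two sides; the two levels differ in how the energy is computed, not in the structures: the geometries are those of B3LYP-D3(BJ)/def2-SVP. This step's reaction energy reads -64.2 kcal/mol at B3LYP-D3(BJ)/def2-SVP and -55.7 kcal/mol at B3LYP-D3(BJ)/def2-TZVP; the shift is +8.5 kcal/mol. For this class (448 counted steps), the median shift is +9.2 kcal/mol and eight of ten fall between +8.2 kcal/mol and +10.2 kcal/mol; this step, one of those counted, lies inside that span. For a further step of this class, add 9.2 kcal/mol to the value at B3LYP-D3(BJ)/def2-SVP, and the result estimates that step's reaction energy at B3LYP-D3(BJ)/def2-TZVP, give or take 1.0 kcal/mol (how far that span reaches from its median); the margin is on the shift between the two levels alone, not on how accurate either level is. On this step: -64.2 kcal/mol plus 9.2 kcal/mol gives -55.0 kcal/mol, where B3LYP-D3(BJ)/def2-TZVP gives -55.7 kcal/mol, 0.7 kcal/mol away, inside the margin; the rule aside, 8.5 kcal/mol separates the value at B3LYP-D3(BJ)/def2-SVP from the value at B3LYP-D3(BJ)/def2-TZVP.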